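In the ketene `C[C:7](C)=[C:5]=O`, two methyl groups sit on C7, and a double bond joins C7 to C5. C5 carries the oxygen through a second double bond, and its only neighbours are C7 and that oxygen. In the alkyne `CC(C)OC[C:2]#[CH:1]`, the triple bond runs between C1 and C2. C1 is the terminal carbon and bears one hydrogen. C2 bears a methylene group, which is joined to an ether oxygen, and the other substituent on that oxygen is an isopropyl group. The ether oxygen therefore stands one carbon away from C2, and the isopropyl group stands one atom beyond it. The reaction as drawn is `C[C:7](C)=[C:5]=O.CC(C)OC[C:2]#[CH:1]>>CC(C)OC[C:2]1=[CH:1][C:5](=O)[C:7]1(C)C`. As drawn, from left to right, this step is a [2+2] cycloaddition of a ketene with an alkyne to a cyclobutenone.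

The labels pair the four reacting carbons. C7-C2 forms, linking the carbon with the two methyl groups to the alkyne carbon with the methylene group. C5-C1 forms, linking the carbon that holds the oxygen to the alkyne carbon with the hydrogen. Within the ketene, C7-C5 drops to a single bond, and the double bond from C5 to its oxygen is drawn unchanged. Within the alkyne, C1-C2 is a triple bond on the left of the arrow and a double bond on the right. The product has a new four-membered ring of carbon atoms. In it, C5 is a ring carbonyl carbon, C7 is a ring carbon bearing two methyl groups, and C1 and C2 are the two ends of the ring double bond, with the hydrogen on C1 and the side chain on C2.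

On geometries from B3LYP-D3(BJ)/def2-SVP throughout: electronic energies in the gas phase, with barriers from the separated molecules. Between B3LYP-D3(BJ)/def2-SVP and B3LYP-D3(BJ)/def2-TZVP this step's barrier moves by +3.3 kcal/mol: from 18.1 kcal/mol to 21.4 kcal/mol. That move has a median of +2.9 kcal/mol in its class (51 steps computed alike) and runs from +2.2 kcal/mol to +3.8 kcal/mol in eight of ten: this step lies inside that span. Add the class's median to a barrier at B3LYP-D3(BJ)/def2-SVP: in eight of ten or more of these steps the sum lay within 0.9 kcal/mol of the barrier at B3LYP-D3(BJ)/def2-TZVP; on a next step of the class allow for as much. For this step too the sum came within the allowance: 21.0 kcal/mol, 0.4 kcal/mol from its barrier at B3LYP-D3(BJ)/def2-TZVP; taken as it is, the barrier at B3LYP-D3(BJ)/def2-SVP misses that at B3LYP-D3(BJ)/def2-TZVP by 3.3 kcal/mol; this step is itself among the 51 steps counted.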